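I begin with what the forecaster saw. It saw the structures, the bonds that change, the level, the medium and what was asked. It saw no number of the calculation. So I start from the drawing.

Here is the step: `C[Se@@:4](=[O:6])[CH2:3]/[CH:9]=[CH:5]/c1cccc([N+](=O)[O-])c1>>C[Se:4][O:6][C@@H:5](c1cccc([N+](=O)[O-])c1)[CH:9]=[CH2:3]`.

On the left, Se4 carries a methyl group, the methylene carbon C3 and O6. O6 is double-bonded to Se4. C3 is joined to C9, and C9 is joined to C5 by a double bond. C5 carries the meta-nitrophenyl ring. On the right, O6 links Se4 to C5. C5 now carries the aryl ring, O6 and a hydrogen. C9 and C3 make a terminal double bond. I write the changes down. C5-O6 forms. C3-Se4 breaks. C5-C9 drops to a single bond. C9-C3 rises to a double bond. Se4-O6 drops to a single bond. The methyl group stays on Se4.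

The step drawn here, read from left to right, is a [2,3]-sigmatropic rearrangement of an allylic sulfoxide or selenoxide (the Mislow-Evans type).

The reacting atoms form a ring of five atoms: Se4, O6, C5, C9 and C3.

Now the reasoning that went with the drawing. The forecaster judged the starting selenoxide to be high in energy next to the product. It reasoned that this kind of rearrangement should go easily. The forecaster thought the nitrophenyl group would leave C5 less electron-rich, and it expected that to hinder the attack of O6 on C5, but this reasoning is mistaken, since a nucleophilic oxygen like O6 normally attacks an electron-poor carbon more readily. It argued that the aryl group would lose its conjugation with the double bond in the product. It inferred that the step would release less energy than a simple allyl case, and that this would shift the transition state toward a balanced character. The forecaster expected C3-Se4 to be stretched beyond its normal length, since carbon-selenium bonds should be long and soft. It expected C5-O6 to be still open at the transition state. It thought both bonds would stand at about the same stage, so it judged the transition state central. It concluded with one figure for the barrier, weighing the ease of the rearrangement against the supposed drag of the nitrophenyl group.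

I turn to the calculation, and I take the energy. Unless the sentence names something else, read every energy as electronic energy at ωB97M-V/def2-TZVP on geometries from B3LYP-D3(BJ)/def2-SVP in the gas phase and every barrier as measured from the minimum at the reactant end of the path. The form of the path comes to me before any height. The path has a single stage.

Now the height of the step. The calculation gives a barrier of 16.1 kcal/mol at ωB97M-V/def2-TZVP//B3LYP-D3(BJ)/def2-SVP in the gas phase, in electronic energy, above the minimum at the reactant end of the path. The blind forecast of 15.0 kcal/mol for the barrier in electronic energy above the minimum at the reactant end of the path at ωB97M-V/def2-TZVP//B3LYP-D3(BJ)/def2-SVP in the gas phase was 1.1 kcal/mol too low, which counts as a hit. The two ends of the path stand apart by a -12.1 kcal/mol reaction energy at ωB97M-V/def2-TZVP//B3LYP-D3(BJ)/def2-SVP in the gas phase, in electronic energy, between the minima at the two ends of the path.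

Now the forming bond. In the optimised structures I find C5-O6 measuring 1.42 Å at the product end of the path and C5-O6 measuring 2.11 Å at the transition state. The forecast of 2.05 Å for C5-O6 was 0.06 Å too short, which counts as a hit.

I commit to that and go to the bond that is lost. The computed geometry has C3-Se4 measuring 2.05 Å at the reactant end of the path and C3-Se4 measuring 2.59 Å at the transition state. The forecast of 2.35 Å for C3-Se4 was 0.24 Å too short.

What remains is the look of the transition state. Charges are IAO charges and bond orders are Wiberg bond orders in the IAO basis, at B3LYP-D3(BJ)/def2-SVP. I take the charges on the selenium-oxygen pair. Se4 carries a charge of 1.08 e on Se4 at the reactant end of the path and a charge of 0.73 e on Se4 at the transition state. O6 carries a charge of -0.86 e on O6 at the reactant end of the path and a charge of -0.72 e on O6 at the transition state.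

Then the bond orders around the ring. The allyl chain and the selenium-oxygen link show a C9-C3 bond order of 1.49, a C5-C9 bond order of 1.40 and an Se4-O6 bond order of 1.16. The new bond and the departing bond show a C5-O6 bond order of 0.32 and a C3-Se4 bond order of 0.35.

How far has each of these two come? C5-O6 has made 31% of its change in bond order, and C3-Se4 has made 54% of its change in bond order. On average the two forming and breaking bonds stand at 43% of their change in bond order. C3-Se4 is further along than C5-O6 at the transition state. The two bonds are further apart in their progress than the forecaster guessed when it put them at about the same stage. The blind forecast that the transition state would be central holds: the saddle point is central.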